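At the reactant end of the path, before any bond has started to change, there is one molecule: a bicycle with an oxygen bridge and two carbon-carbon double bonds. With its reacting atoms labelled, the step as drawn is `COC(=O)[C:2]1=[C:4](OC(C)=O)[C@H:7]2O[C@@H:3]1[CH:8]=[CH:5]2>>COC(=O)[C:2]#[C:4]OC(C)=O.o1[cH:7][cH:5][cH:8][cH:3]1`. The step drawn here, read from left to right, is a retro-Diels-Alder loss of an alkyne from a 7-oxanorbornadiene to a furan.

The reactant, `COC(=O)[C:2]1=[C:4](OC(C)=O)[C@H:7]2O[C@@H:3]1[CH:8]=[CH:5]2`, has two bridgehead carbons, C7 and C3. Each carries one hydrogen, and each is bound to the bridging oxygen. Three bridges link them: that oxygen, the two-carbon unit C4 and C2, and the two-carbon unit C5 and C8. The six carbons C7, C4, C2, C3, C8 and C5 make up a six-membered ring, and the oxygen spans it from C7 to C3. Within this ring, C2 and C4 are joined by a double bond, and so are C5 and C8.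

Both substituents stand on the first of these double bonds. C2 bears a methyl ester group, attached through its carbonyl carbon. C4 bears an acetoxy group, attached through its ester oxygen. C5 and C8 carry one hydrogen each and no further group. The bridgehead C7 is the neighbour of the acetoxy-bearing C4, and the bridgehead C3 is the neighbour of the ester-bearing C2.

Two bonds break, C7-C4 and C3-C2, each a single bond from a bridgehead to a substituted alkene carbon. No bond forms between atoms that were apart in the reactant. The remaining changes are changes of order: C2-C4 rises to a triple bond, C7-C5 rises to a double bond, C8-C3 rises to a double bond, and C5-C8 drops to a single bond.

Two molecules stand at the product end of the path. One is `COC(=O)[C:2]#[C:4]OC(C)=O`, in which C2 and C4 are triply bonded and still bear the ester and acetoxy groups. The other is the furan `[cH:8]1[cH:5][cH:7]o[cH:3]1`, a five-membered ring of the oxygen, C7, C5, C8 and C3, with a hydrogen on each carbon. Both substituents of the reactant leave with the alkyne, and the furan carries none.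

How far a bond has come means the share that it has made of its change in Wiberg bond order between the path's two ends; energies are electronic, at B3LYP-D3(BJ)/def2-SVP, in the gas phase, counted from the minimum at the reactant end of the path. The barrier comes to 41.7 kcal/mol, the reaction energy to +18.5 kcal/mol. At the saddle point C7-C4 measures 1.94 Å (bond order 0.47) and C3-C2 measures 2.52 Å (bond order 0.22). 64%: so far, on the mean, the two breaking bonds have come at the saddle point; over 90 steps of the class, computed alike, the median is 60%, and the middle eight tenths run from 59% to 62%: this step lies over the upper end of that span. Of these steps the half with a reaction energy of +11.2 kcal/mol or under has its saddle points at a median of 60%, the other half at 61%: within a point of each other: in this class the two halves do not part; this step is of the more uphill half. Taken class by class, 87 classes computed alike: the classes' saddle points lie at a median of 27% in the third with the most downhill median reaction energies (-107.9 kcal/mol to -31.5 kcal/mol), 39% in the middle third, 51% in the third at the uphill end (-9.5 kcal/mol to +39.7 kcal/mol); this step's class, at +11.2 kcal/mol, belongs to the last third; for related steps textbooks know this direction, the more downhill the earlier the saddle point, as the Hammond postulate. In this step's class the bonds have come within 2 points of the class's median in eight of ten or more of the steps: so much to allow for on a next step of the class.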